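`C#C[c:6]1[o:1][cH:8][cH:9][cH:13]1` is where the first reaction starts, and `N[c:11]1[c:2](O)[n:15][n:10][nH:5]1` is where the second reaction starts. Both are five-membered heterocycles with substituents, the kind of small building block a synthetic chemist handles every week.

The first reaction begins from a furan. Its ring is made of O1, C6, C13, C9 and C8, and O1 is bonded to C6 on one side and to C8 on the other. C6 bears an ethynyl group, a terminal alkyne outside the ring. C8, C9 and C13 each carry one hydrogen, and the one on C9 is named H9. Counting the bonds to hydrogen gives four: three on the ring and one at the alkyne end.

The product is `C#C[C:6](=[O:1])[CH2:13][C:9]#[CH:8]`, an open chain. Two bonds break and one forms. C8-O1 breaks, and with it the ring is gone. C9-H9 breaks and C13-H9 forms, which moves the hydrogen from one ring carbon to its neighbour. C6-O1 rises to a double bond, and C6 becomes the carbon of a ketone. C6-C13 drops to a single bond. C13 now carries two hydrogens and is a methylene group between the carbonyl group and a new alkyne. In the product C9 and C8 are joined by a triple bond, and C8 keeps its hydrogen at the chain end. What is there at the end and was absent at the start is a carbonyl group, a methylene group and a second terminal alkyne. The old ethynyl group on C6 comes through untouched. The product is a ketone with an ethynyl group on one side and a propargyl group on the other.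

The second reaction begins from a triazole. Its ring is made of C11, C2, N15, N10 and N5. The three nitrogens stand in a row, N15, N10, N5, and the two carbons close the ring. C11 bears an amino group, C2 bears a hydroxy group, and N5 carries the ring's one hydrogen. Here too there are four bonds to hydrogen: two in the amino group, one in the hydroxy group and one on N5.

The product is `N[C:11]12[N:10]([N:15]=[C:2]1O)[NH:5]2`. One bond forms and none breaks. C11-N10 forms, straight across the ring, between two atoms linked through N5 one way round and through C2 and N15 the other way round. The new bond divides the old ring into two small rings with a shared edge: a three-membered ring of C11, N10 and N5, and a four-membered ring of C11, N10, N15 and C2. C2-C11 drops to a single bond, C2-N15 rises to a double bond, and N10-N15 drops to a single bond. C11 ends with four single bonds, to the amino nitrogen, to C2, to N10 and to N5. The amino group, the hydroxy group and the hydrogen on N5 all remain where they were.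

Put the two drawings next to each other and some things are shared. Each starting material is a five-membered heterocycle drawn with unsaturation all round the ring, and each product has given up this arrangement for localised bonds. Each has four bonds to hydrogen at the start and four at the end. Much else differs. In the furan a hydrogen changes its seat, while in the triazole each hydrogen remains with the atom it started on. The furan has one oxygen in the ring and carbon everywhere else; the triazole has three nitrogens and two carbons. The furan bears a hydrocarbon side arm, the triazole an amino and a hydroxy group. The furan has bonds to break, the triazole has none. The furan ends with no ring at all, the triazole with two rings where there was one.

Read off the drawings, in the first reaction a hydrogen is among the atoms whose bonds form or break, in the second reaction none is; both start from one molecule and end as one.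

Each barrier is counted from the minimum at the reactant end of the path; all stand at ωB97M-V/def2-TZVP on geometries from B3LYP-D3(BJ)/def2-SVP in the gas phase. Temperature 298.15 K; zero-point and thermal terms from a frequency calculation at B3LYP-D3(BJ)/def2-SVP. For the first reaction, in kcal/mol: 90.0 in electronic energy, 86.2 with zero-point energy, 86.2 as an enthalpy, 86.1 as a free energy (harmonic, 1 atm), 86.1 as a free energy (low modes after Grimme, 1 M). The barrier of the second reaction, kind by kind, in kcal/mol: 89.2 (electronic energy), 86.4 (with zero-point energy), 86.4 (enthalpy), 86.8 (free energy, harmonic, 1 atm), 86.6 (free energy, low modes after Grimme, 1 M). Moving the standard state from 1 atm to 1 M leaves both free-energy barriers as they are: in each reaction one species goes in and one saddle point comes out. What is left of the last step once the standard state is set aside, 0.0 in the first reaction and -0.2 kcal/mol in the second, is the low modes' treatment after Grimme.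

For the opening furan and the bridging triazole, in the calculation the two barriers lie within 1.0 kcal/mol of each other at both ends of the series, in electronic energy and in free energy (low modes after Grimme, 1 M). Computed for ring opening and ring bridging alike, zero-point energy shifts the first reaction's barrier by -3.8 and the second reaction's by -2.8 kcal/mol; 1.0 kcal/mol lies between the two steps, and the lower one is the first reaction's. Counting off the drawings gives four bonds to hydrogen in the ethynylfuran and four in the triazole, and above 2,500 cm-1 the first reaction has four modes in the reactant and three at the saddle point, the second four and four; in both the first count equals the number of bonds to hydrogen atoms; in the first reaction one bond to hydrogen breaks, C9-H9, and one such mode is missing at the saddle point; in the second reaction none breaks and none is missing. C9-H9 breaks in the furan opening, and in the computed split the first reaction's zero-point step has -4.8 from the modes above 2,500 cm-1 and +1.0 kcal/mol from all other modes together, the second's 0.0 and -2.8 kcal/mol: the part of the modes above 2,500 cm-1 is the lower in the first reaction, by 4.8 kcal/mol. For the pair of furan opening and triazole bridging, as in 79 of 100 pairs of this kind, the reaction with a hydrogen among the atoms whose bonds form or break has the lower zero-point step. The modes above 2,500 cm-1 are the stretches of the bonds to hydrogen; in the first reaction the hydrogen whose bond breaks has no such stretch at the saddle point, and that stretch's zero-point energy comes off the barrier. Seen as a shift of H9 from C9 to C13 within one molecule, the first reaction's zero-point step, -3.8 kcal/mol, lies between the first and the last tenth of the 830 reactions from one molecule, where a hydrogen goes from carbon to carbon: median -3.7, first and last tenth -5.2 and -2.7 kcal/mol. In the triazole, where C11-N10 forms and all four bonds to hydrogen remain as drawn, the second reaction's zero-point step, -2.8 kcal/mol, lies between the first and the last tenth of the 5,257 reactions from one molecule with no hydrogen among the atoms whose bonds form or break: median -1.9, first and last tenth -3.3 and -0.8 kcal/mol.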